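Bonds to make in `COC(=O)C[C:7]#[N+:9][S-:2].CO[C:8](C)=[CH2:1]>>COC(=O)C[C:7]1=[N:9][S:2][CH2:1][C@:8]1(C)OC`: C7-C8 and S2-C1 are the two new bonds, one at each end of the alkene. Nothing breaks outright. C8-C1 drops to a single bond, and C7-N9 is drawn triple on the left and double on the right. The step drawn here, read from left to right, is a 1,3-dipolar cycloaddition of a nitrile sulfide to an alkene.

Now the partners. In `COC(=O)C[C:7]#[N+:9][S-:2]`, C7, N9 and S2 stand in a row, with a formal positive charge on N9 and a formal negative charge on S2. A methylene links C7 to the ester group. In `[CH2:1]=[C:8](C)OC`, C8 carries a methyl and a methoxy group, and C1 is the bare methylene end. The product `COC(=O)C[C:7]1=[N:9][S:2][CH2:1][C@:8]1(C)OC` is a five-membered ring of C7, N9, S2, C1 and C8, with the methyl and methoxy groups still on C8.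

Open questions for these notes: how high is the barrier to this ring, and how much does that number differ from level to level? What about the reaction energy?

The saddle point and the minima on both sides were optimised at B3LYP-D3(BJ)/def2-SVP, and every other level here is a single point on those geometries. The level is B3LYP-D3(BJ)/def2-SVP in the gas phase and the energies are given in electronic energy, unless something else is named; a barrier is counted from the separated molecules.

Shifts come ahead of the barriers, one functional after another. Keeping the functional of the geometry and changing the basis set, set against B3LYP-D3(BJ)/def2-SVP, B3LYP-D3(BJ)/def2-TZVP//B3LYP-D3(BJ)/def2-SVP raises the barrier, counted from the separated molecules, by 3.8 kcal/mol, both in electronic energy in the gas phase. Changing the functional on that basis set, set against B3LYP-D3(BJ)/def2-SVP, PBE0-D3(BJ)/def2-TZVP//B3LYP-D3(BJ)/def2-SVP raises the barrier, counted from the separated molecules, by 2.9 kcal/mol, both in electronic energy in the gas phase. Next on the list, set against B3LYP-D3(BJ)/def2-SVP, M06-2X/6-31G(d)//B3LYP-D3(BJ)/def2-SVP raises the barrier, counted from the separated molecules, by 4.2 kcal/mol, both in electronic energy in the gas phase. For the final entry, set against B3LYP-D3(BJ)/def2-SVP, M06-2X/6-311+G(d,p)//B3LYP-D3(BJ)/def2-SVP raises the barrier, counted from the separated molecules, by 5.3 kcal/mol, both in electronic energy in the gas phase.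

Now the heights themselves, in the same order. My starting value for this ring closure is a barrier of 9.0 kcal/mol in electronic energy above the separated molecules at B3LYP-D3(BJ)/def2-SVP in the gas phase. Next in my notes comes a barrier of 12.8 kcal/mol in electronic energy above the separated molecules at B3LYP-D3(BJ)/def2-TZVP//B3LYP-D3(BJ)/def2-SVP in the gas phase. Then I have a barrier of 11.9 kcal/mol in electronic energy above the separated molecules at PBE0-D3(BJ)/def2-TZVP//B3LYP-D3(BJ)/def2-SVP in the gas phase. After that stands a barrier of 13.2 kcal/mol in electronic energy above the separated molecules at M06-2X/6-31G(d)//B3LYP-D3(BJ)/def2-SVP in the gas phase. The list closes with a barrier of 14.3 kcal/mol in electronic energy above the separated molecules at M06-2X/6-311+G(d,p)//B3LYP-D3(BJ)/def2-SVP in the gas phase.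

Last, the two sides of the step, product against partners, in the same order again. The starting entry is a -42.7 kcal/mol reaction energy in electronic energy between the separate, relaxed molecules of the two sides at B3LYP-D3(BJ)/def2-SVP in the gas phase. Next comes a -37.8 kcal/mol reaction energy in electronic energy between the separate, relaxed molecules of the two sides at B3LYP-D3(BJ)/def2-TZVP//B3LYP-D3(BJ)/def2-SVP in the gas phase. Then I have a -47.3 kcal/mol reaction energy in electronic energy between the separate, relaxed molecules of the two sides at PBE0-D3(BJ)/def2-TZVP//B3LYP-D3(BJ)/def2-SVP in the gas phase. After that stands a -48.5 kcal/mol reaction energy in electronic energy between the separate, relaxed molecules of the two sides at M06-2X/6-31G(d)//B3LYP-D3(BJ)/def2-SVP in the gas phase. The final entry is a -45.7 kcal/mol reaction energy in electronic energy between the separate, relaxed molecules of the two sides at M06-2X/6-311+G(d,p)//B3LYP-D3(BJ)/def2-SVP in the gas phase.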